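The forecaster could see the two structures, the bonds that change, the level, the medium and the question asked; it could see no number from the calculation. The step as drawn is `C[C:3]([CH:4]=[CH2:9])=[CH2:1].N#C[C:8](C#N)=[CH2:7]>>C[C:3]1=[CH:4][CH2:9][CH2:7][C:8](C#N)(C#N)[CH2:1]1`. As drawn, from left to right, this step is a Diels-Alder reaction. Partner A is `[CH2:9]=[CH:4][C:3](=[CH2:1])C`, which bears C1, C3, C4 and C9, and partner B is `[CH2:7]=[C:8](C#N)C#N`, which bears C7 and C8. The methyl group stands on C3, next to the end carbon C1, and the two cyano groups stand on C8. Two bonds form, C9-C7 and C1-C8, and a ring of six atoms closes. C4-C3 rises to a double bond, while C9-C4, C3-C1 and C7-C8 each drop to a single bond.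

The forecaster reasoned that the methyl group would make partner A electron rich and that the two cyano groups would make partner B strongly electron poor. That pairing should keep the barrier down. The forecaster judged that the orientation drawn would be the less favourable one, with C1 meeting C8 in place of C7. This should put the barrier a little above that of the best route for this pair. The cyano groups should also decide the shape of the transition state. The forecaster reasoned that they would draw density from the alkene and leave the largest acceptor lobe on C7. Partner A should attack there first, so C9-C7 should be the advanced bond. The forecaster argued that the cyano groups would stabilise partial negative charge on C8 once C7 was bonded, and that C1-C8 should stay long. The step should release much energy, with two pi bonds giving way to two sigma bonds. The shorter forming bond should still stand clear of its final length, and the longer one should hardly be engaged. The forecaster concluded that the transition state would be early.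

The calculation now takes over, beginning with the climb. Here the level is ωB97M-V/def2-TZVP//B3LYP-D3(BJ)/def2-SVP in the gas phase, energies are told in electronic energy and a barrier is measured from the separated molecules, save where something else is named. The figure from the geometry stage is a 6.4 kcal/mol barrier in electronic energy above the separated molecules at B3LYP-D3(BJ)/def2-SVP in the gas phase. The reference figure for this step is a 13.7 kcal/mol barrier in electronic energy above the separated molecules at ωB97M-V/def2-TZVP//B3LYP-D3(BJ)/def2-SVP in the gas phase. The blind forecast of 14.5 kcal/mol for the barrier in electronic energy above the separated molecules at ωB97M-V/def2-TZVP//B3LYP-D3(BJ)/def2-SVP in the gas phase turned out 0.8 kcal/mol too high, which counts as a hit. The step as a whole comes to a reaction energy of -48.6 kcal/mol in electronic energy between the separate, relaxed molecules of the two sides at ωB97M-V/def2-TZVP//B3LYP-D3(BJ)/def2-SVP in the gas phase.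

What goes into the climb? Reshaping the two molecules has its price: the electronic distortion energy of partner A at B3LYP-D3(BJ)/def2-SVP in the gas phase, 18.3 kcal/mol, is larger than that of partner B, 10.2 kcal/mol. Against that price stands an electronic interaction energy of -22.2 kcal/mol between the two distorted partners at the transition state at B3LYP-D3(BJ)/def2-SVP in the gas phase. On the orbital side, the gap from the HOMO of partner B to the LUMO of partner A at B3LYP-D3(BJ)/def2-SVP, 7.9 eV, is larger than the gap from the HOMO of partner A to the LUMO of partner B at B3LYP-D3(BJ)/def2-SVP, 3.4 eV.

Next comes the geometry of the saddle point, which has a single imaginary frequency of 455i cm-1. Of the stretching of the two forming bonds in the imaginary mode, C9-C7 makes up 83%. The optimised structure has C9-C7 at 2.02 Å at the transition state. The forecast of 2.08 Å for C9-C7 turned out 0.06 Å too long, which counts as a hit. For the other new bond the structure shows C1-C8 at 2.65 Å. The forecast of 2.75 Å for C1-C8 turned out 0.10 Å too long, which counts as a hit. The finished ring has C9-C7 at 1.54 Å at the product end of the path and C1-C8 at 1.57 Å.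

How far has the electronic change gone at the saddle point? Charges are IAO charges and bond orders are Wiberg bond orders in the IAO basis, at B3LYP-D3(BJ)/def2-SVP. Between the two molecules, partner A has given up 0.25 e of charge at the transition state, and partner B has taken up 0.25 e of charge at the transition state. The forming bonds carry a C9-C7 bond order of 0.49 at the transition state and a C1-C8 bond order of 0.18. The frame of partner A has a C4-C3 bond order of 1.30, a C9-C4 bond order of 1.44 and a C3-C1 bond order of 1.58. The old double bond of partner B has a C7-C8 bond order of 1.36. In terms of progress, C9-C7 has made 48% of its change in bond order, and C1-C8 has made 18% of its change in bond order. On average the two forming bonds stand at 33% of their change in bond order. The blind forecast that the transition state would be early holds: the transition state is early.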